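How high is the barrier for splitting this ring, and what number does each level of theory give for it?

Start with the drawn molecule, `C[N:2]1[CH2:1][C@:7](C)(c2ccccc2)[C:9]1=O`. Its four-membered ring holds C1, N2, C9 and C7. N2 carries a methyl group, C1 is a methylene carbon, C9 is the carbonyl carbon, and C7 carries a methyl group and a phenyl group. The whole step reads `C[N:2]1[CH2:1][C@:7](C)(c2ccccc2)[C:9]1=O>>C[N:2]=[C:9]=O.C[C:7](c1ccccc1)=[CH2:1]`. As drawn, from left to right, this step is a [2+2] cycloreversion of a beta-lactam to an alkene and an isocyanate. Two ring bonds break, C7-C9 and C1-N2. On the product side, C7-C1 rises to a double bond, and N2-C9 rises to a double bond. So the ring gives two separate molecules.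

Two questions are open. How high is the saddle point between these two sides? And what does each level say about that same saddle point? The saddle point and the minima on both sides were optimised at B3LYP-D3(BJ)/def2-SVP, and every other level here is a single point on those geometries.

The setting, unless another is named: electronic energy, B3LYP-D3(BJ)/def2-SVP, the gas phase, with a barrier measured from the reactant at its lowest located minimum. For the climb to the saddle point, the calculation arrives at a barrier that comes to 57.2 kcal/mol in electronic energy above the reactant at its lowest located minimum at B3LYP-D3(BJ)/def2-SVP in the gas phase. The first single point yields a barrier that comes to 57.8 kcal/mol in electronic energy above the reactant at its lowest located minimum at B3LYP/def2-SVP//B3LYP-D3(BJ)/def2-SVP in the gas phase. A change of basis set yields a barrier that comes to 55.1 kcal/mol in electronic energy above the reactant at its lowest located minimum at B3LYP-D3(BJ)/6-31G(d)//B3LYP-D3(BJ)/def2-SVP in the gas phase. Next comes a barrier that comes to 59.2 kcal/mol in electronic energy above the reactant at its lowest located minimum at M06-2X/def2-TZVP//B3LYP-D3(BJ)/def2-SVP in the gas phase. The level after that has a barrier that comes to 59.0 kcal/mol in electronic energy above the reactant at its lowest located minimum at PBE0-D3(BJ)/def2-TZVP//B3LYP-D3(BJ)/def2-SVP in the gas phase. The last one has a barrier that comes to 66.6 kcal/mol in electronic energy above the reactant at its lowest located minimum at ωB97X-D/def2-SVP//B3LYP-D3(BJ)/def2-SVP in the gas phase.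

Now the two ends of the step: what separates the reactant from the two products? The computed values begin with a reaction energy of 16.9 kcal/mol in electronic energy between the separate, relaxed molecules of the two sides at B3LYP-D3(BJ)/def2-SVP in the gas phase and a reaction energy of 10.5 kcal/mol in electronic energy between the separate, relaxed molecules of the two sides at B3LYP/def2-SVP//B3LYP-D3(BJ)/def2-SVP in the gas phase. Then stand a reaction energy of 17.0 kcal/mol in electronic energy between the separate, relaxed molecules of the two sides at B3LYP-D3(BJ)/6-31G(d)//B3LYP-D3(BJ)/def2-SVP in the gas phase and a reaction energy of 13.8 kcal/mol in electronic energy between the separate, relaxed molecules of the two sides at M06-2X/def2-TZVP//B3LYP-D3(BJ)/def2-SVP in the gas phase. The remaining two are a reaction energy of 19.4 kcal/mol in electronic energy between the separate, relaxed molecules of the two sides at PBE0-D3(BJ)/def2-TZVP//B3LYP-D3(BJ)/def2-SVP in the gas phase and a reaction energy of 23.5 kcal/mol in electronic energy between the separate, relaxed molecules of the two sides at ωB97X-D/def2-SVP//B3LYP-D3(BJ)/def2-SVP in the gas phase.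

What separates each barrier from the one at the level of the geometry? At B3LYP-D3(BJ)/def2-SVP, in electronic energy, the D3(BJ) dispersion term moves the barrier, counted from the reactant at its lowest located minimum, by 0.6 kcal/mol: the two values count as about the same. For the change of basis set, going from B3LYP-D3(BJ)/def2-SVP to B3LYP-D3(BJ)/6-31G(d)//B3LYP-D3(BJ)/def2-SVP, in electronic energy in the gas phase, lowers the barrier, counted from the reactant at its lowest located minimum, by 2.1 kcal/mol. Turning to the next level, going from B3LYP-D3(BJ)/def2-SVP to M06-2X/def2-TZVP//B3LYP-D3(BJ)/def2-SVP, in electronic energy in the gas phase, raises the barrier, counted from the reactant at its lowest located minimum, by 2.0 kcal/mol. After that, going from B3LYP-D3(BJ)/def2-SVP to PBE0-D3(BJ)/def2-TZVP//B3LYP-D3(BJ)/def2-SVP, in electronic energy in the gas phase, raises the barrier, counted from the reactant at its lowest located minimum, by 1.8 kcal/mol. Finally, going from B3LYP-D3(BJ)/def2-SVP to ωB97X-D/def2-SVP//B3LYP-D3(BJ)/def2-SVP, in electronic energy in the gas phase, raises the barrier, counted from the reactant at its lowest located minimum, by 9.4 kcal/mol.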